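The step to examine is `C/[N:8]=[CH:3]/[C:1](C(F)(F)F)=[C:5](/C)[CH3:6]>>C[NH:8]/[CH:3]=[C:1](/C(F)(F)F)[C:5](C)=[CH2:6]`. Read the left side atom by atom. N8 carries a methyl group and is doubly bonded to C3, which carries one hydrogen. C3 is joined to C1, which carries the trifluoromethyl group and is doubly bonded to C5. C5 carries two methyl groups, and C6 is the carbon of one of them. On the right side the former H6 stands on N8, so H6-N8 forms and H6-C6 breaks. As drawn, C6-C5 rises to a double bond, C1-C3 rises to a double bond, C5-C1 drops to a single bond and C3-N8 drops to a single bond.

The step drawn here, read from left to right, is a [1,5] sigmatropic shift of hydrogen from a methyl group, cis to the imine carbon and facing the lone pair of nitrogen, to the nitrogen of a 1-azadiene, giving a dienamine.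

What has to be known before a barrier for this step can be trusted as a number? To begin with, where the structures come from. The saddle point and the minima on both sides were optimised at B3LYP-D3(BJ)/def2-SVP in the gas phase, and every other level is a single point on those geometries. Two questions stay open. How far does the barrier differ from level to level? Which sign does the reaction energy carry at each level?

Any number here needs its terms stated: unless something else is named, an energy here is an electronic energy at B3LYP-D3(BJ)/def2-SVP in the gas phase, and a barrier is counted from the reactant at its lowest located minimum.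

Keep the structures and change the level. Going from B3LYP-D3(BJ)/def2-SVP to B3LYP/6-31G(d)//B3LYP-D3(BJ)/def2-SVP, in electronic energy in the gas phase, raises the barrier, counted from the reactant at its lowest located minimum, by 4.0 kcal/mol. The next two levels carry one name and differ in the basis set. Going from B3LYP-D3(BJ)/def2-SVP to M06-2X/6-311+G(d,p)//B3LYP-D3(BJ)/def2-SVP, in electronic energy in the gas phase, raises the barrier, counted from the reactant at its lowest located minimum, by 3.4 kcal/mol, and going from B3LYP-D3(BJ)/def2-SVP to M06-2X/6-31G(d)//B3LYP-D3(BJ)/def2-SVP, in electronic energy in the gas phase, raises the barrier, counted from the reactant at its lowest located minimum, by 5.8 kcal/mol. Two levels remain to be checked. Going from B3LYP-D3(BJ)/def2-SVP to PBE0-D3(BJ)/def2-SVP//B3LYP-D3(BJ)/def2-SVP, in electronic energy in the gas phase, lowers the barrier, counted from the reactant at its lowest located minimum, by 1.9 kcal/mol. Finally, going from B3LYP-D3(BJ)/def2-SVP to ωB97X-D/def2-TZVP//B3LYP-D3(BJ)/def2-SVP, in electronic energy in the gas phase, raises the barrier, counted from the reactant at its lowest located minimum, by 2.9 kcal/mol.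

What are the values themselves? The barrier in electronic energy above the reactant at its lowest located minimum in the gas phase, always with the saddle point and the minima on both sides as optimised at B3LYP-D3(BJ)/def2-SVP, comes to 21.6 kcal/mol at B3LYP-D3(BJ)/def2-SVP, 25.6 kcal/mol at B3LYP/6-31G(d), 25.0 kcal/mol at M06-2X/6-311+G(d,p), 27.4 kcal/mol at M06-2X/6-31G(d), 19.7 kcal/mol at PBE0-D3(BJ)/def2-SVP and 24.5 kcal/mol at ωB97X-D/def2-TZVP.

Now the reaction energies, which the second question asked for. The reference value is a reaction energy of -2.2 kcal/mol in electronic energy between the separate, relaxed molecules of the two sides at B3LYP-D3(BJ)/def2-SVP in the gas phase. Beside it stands a reaction energy of 1.8 kcal/mol in electronic energy between the separate, relaxed molecules of the two sides at B3LYP/6-31G(d)//B3LYP-D3(BJ)/def2-SVP in the gas phase. The pair of levels that share one name brings a reaction energy of -2.4 kcal/mol in electronic energy between the separate, relaxed molecules of the two sides at M06-2X/6-311+G(d,p)//B3LYP-D3(BJ)/def2-SVP in the gas phase and a reaction energy of 1.2 kcal/mol in electronic energy between the separate, relaxed molecules of the two sides at M06-2X/6-31G(d)//B3LYP-D3(BJ)/def2-SVP in the gas phase. Then come a reaction energy of -2.7 kcal/mol in electronic energy between the separate, relaxed molecules of the two sides at PBE0-D3(BJ)/def2-SVP//B3LYP-D3(BJ)/def2-SVP in the gas phase and a reaction energy of -2.3 kcal/mol in electronic energy between the separate, relaxed molecules of the two sides at ωB97X-D/def2-TZVP//B3LYP-D3(BJ)/def2-SVP in the gas phase.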